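`[NH:7]1[CH2:1][CH2:5][CH2:6][CH2:4][C@@H:3]1[c:9]1c(O)cc2c(c1[OH:2])c(cc(o2)-c1ccc(cc1)O)=O`

The hydroxyl oxygen O2 and another hydroxyl group sit on the aromatic carbons at either side of C9, in a fused ring system that also holds a ketone, a ring oxygen and a hydroxyphenyl group: `[NH:7]1[CH2:1][CH2:5][CH2:6][CH2:4][C@@H:3]1[c:9]1c(O)cc2c(c1[OH:2])c(cc(o2)-c1ccc(cc1)O)=O`. C9 is bonded to C3, a saturated ring carbon that bears a hydrogen and is joined through C3-N7 to the amine nitrogen, and N7 carries H7. The motion is a piperidine ring leaving its chair. The atoms C3, C4, C6, C5, C1 and N7 make up the folding part, while the aromatic system stays attached through C3-C9 and travels with the ring as its substituent. Behind the structures and energies stands a neural network potential, OrbMol v2. The drawing leaves several matters open. How do C9 and H7 stand on the ring at the start? What shape does the ring reach at the end of the fold? How deep is the puckering along the way, and what happens to the bond angles around N7? Does H7 stay in contact with O2 as the ring moves? What energy does the fold cost? C9 on C3 is equatorial and H7 on N7 is axial in the starting chair. The ring sets out as a chair and finishes as a boat-like form. In the chair the ring's puckering amplitude is 0.54 Å, at the top 0.59 Å, in the boat-like form 0.75 Å. In the chair the angle sum at N7 is about 330°, at the top 346°, in the boat-like form about 335°. The contact H7···O2 is 2.9 Å at the top, against 2.2 Å in the chair and 2.6 Å in the boat-like form. The potential was fitted to ωB97M-V/def2-TZVPD. The energies follow the same three points along the path. Gas-phase electronic energy is meant, measured from the first minimum. The fold crosses a barrier of 10.1 kcal/mol. The barrier is that of one starting conformer. The end lies 6.3 kcal/mol above the start, and the boat-like form holds a return barrier of 3.8 kcal/mol. This is the first leg of a ring inversion; the way on to the other chair was not computed.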